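`O=C(c1cccc[c:9]1[N+:1]#[C-:5])C(F)(F)F`

C9-C5 has to form and C9-N1 has to break in `O=C(c1cccc[c:9]1[N+:1]#[C-:5])C(F)(F)F>>O=C(c1cccc[c:9]1[C:5]#[N:1])C(F)(F)F`. That is the whole list of changes: one new bond, one lost bond, both of them at C9. Nothing enters and nothing leaves, so the two structures are isomers.

What does the starting structure hold? A benzene ring of six carbons carries two neighbouring substituents. One is a trifluoroacetyl group, a ketone carbonyl joined to a carbon with three fluorines. The other is an isocyano group, attached through its nitrogen. N1 is the atom bonded to the ring, and C5 is the open end.

How are the formal charges drawn? N1 carries a plus and C5 a minus in the reactant, and a triple bond joins the pair. In the product a triple bond still joins them, and neither atom bears a formal charge.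

What becomes of the two-atom unit as drawn? It stays whole and ends up reversed on the ring: the reactant ties it to C9 through N1, the product through C5. N1 becomes the open end of a cyano group, and C5 becomes the atom bonded to the ring.

What stays untouched? The trifluoroacetyl group is drawn alike on both sides, and so are the other five ring carbons with their four hydrogens. The ketone carbon keeps its bond to the ring.

So the entire event is an exchange of partners at one ring carbon, C9, which holds a bond to the unit on both sides. How high is the pass between these two structures?

No structure was relaxed in a solvent: each number there rests on single points at the gas-phase geometries and is set against the gas phase; energies are electronic, at B3LYP-D3(BJ)/def2-SVP, the barrier counted from the minimum at the reactant end of the path; 0.5 kcal/mol or less counts as about the same. The calculated path from the isocyano structure to the cyano structure carries a barrier of 42.4 kcal/mol in the gas phase.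

For acetonitrile, the conductor-like model raises the barrier by 0.4 kcal/mol; SMD lowers it by 0.3 kcal/mol: both count as about the same as in the gas phase. For toluene, the conductor-like model raises the barrier by 0.3 kcal/mol; SMD lowers it by 0.1 kcal/mol: both count as about the same as in the gas phase. In the conductor-like model the barrier comes out about the same in acetonitrile and in toluene: 0.1 kcal/mol apart.

Which atoms does the bond change concern? Charges are IAO charges. The labelled atoms are C9, the ring carbon, N1, the nitrogen of the isocyano group, and C5, its terminal carbon; at them C9-C5 forms and C9-N1 breaks. At the transition state the labelled atoms bear about as much charge, signs aside, as at the reactant end of the path. Take 100 steps computed alike whose labelled atoms bear about as much charge, signs aside, at the transition state: acetonitrile in the conductor-like model lowers the barrier in 54 of them, leaves it about the same in 33 and raises it in 13; this step is among the 33 with about the same barrier; in SMD acetonitrile leaves this step's barrier about the same.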